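In `C[C@H:5]1[CH:4]=[C:9](c2ccc(Br)cc2)[CH2:1][C:3](=O)[O:8]1>>C/[CH:5]=[CH:4]\[C:9](c1ccc(Br)cc1)=[CH2:1].O=[C:3]=[O:8]`, the reactant carries a methyl group and one hydrogen on C5, and a para-bromophenyl group on C9. As drawn, from left to right, this step is a retro-hetero-Diels-Alder loss of carbon dioxide from a 3,6-dihydro-2-pyranone to a diene. The ring of the reactant has six members, five carbons and one oxygen, running C1, C3, O8, C5, C4, C9. C3 is the carbonyl carbon of a cyclic ester: it bears an exocyclic oxygen by a double bond and the ring oxygen O8 by a single bond. C1 is a methylene group between C3 and C9. C4 bears one hydrogen and is joined to C9 by the ring's drawn double bond. C5 is the one stereocentre of the ring, bonded to O8, C4, the methyl group and its hydrogen. Two ring bonds break, C1-C3 and C5-O8, and the one molecule becomes two. No hydrogen changes place: C1, C4 and C5 each keep the hydrogens they bear in the reactant. C3 and O8 depart with the exocyclic oxygen as carbon dioxide, `O=[C:3]=[O:8]`, in which O8-C3 rises to a double bond. The carbons C1, C9, C4 and C5 stay joined as a chain. In that chain, C1-C9 rises to a double bond, C4-C5 rises to a double bond, and C9-C4 drops to a single bond. The diene `[CH2:1]=[C:9](/[CH:4]=[CH:5]\C)c1ccc(Br)cc1` ends in a methylene group at C1, and its methyl group on C5 is drawn cis to C9 across C4-C5. Gas phase, electronic energies, barriers from the reactant at its lowest located minimum; the geometries come from B3LYP-D3(BJ)/def2-SVP. From B3LYP-D3(BJ)/def2-SVP to B3LYP-D3(BJ)/def2-TZVP this step's barrier goes from 42.3 kcal/mol to 39.1 kcal/mol: by -3.2 kcal/mol. Its class, 476 steps computed alike, has a median of -2.9 kcal/mol for that change, with eight of ten from -3.5 kcal/mol to -2.3 kcal/mol: this step lies inside that span. What to allow for on a next step of this class computed alike: 0.6 kcal/mol around the barrier at B3LYP-D3(BJ)/def2-SVP with the class's median added, as in eight of ten or more of these steps. For this step too the sum came within the allowance: 39.4 kcal/mol, 0.3 kcal/mol from its barrier at B3LYP-D3(BJ)/def2-TZVP. On the same geometries the more reliable ωB97M-V/def2-TZVP gives this step a barrier of 48.8 kcal/mol.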